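`CO[CH2:8][C@H:1](C=O)[O:9][C:4](SC)=[S:2]>>CO/[CH:8]=[CH:1]/C=O.CS[C:4](=[O:9])[SH:2]`

`CS[C:4](=[S:2])[O:9][C@@H:1](C=O)[CH2:8]c1ccco1>>CS[C:4]([SH:2])=[O:9].O=C/[CH:1]=[CH:8]/c1ccco1`

The two reactions shown share their class: either one, taken from left to right as drawn, is a Chugaev elimination.

The two structures differ in one place: the group on C8 is methoxy in the methoxy member and a 2-furyl ring in the 2-furyl member. On the left-hand side of each reaction stands one molecule. Its C1 carries an aldehyde group and O9, and O9 is joined to C4, which carries a methylsulfanyl group and the doubly bonded S2. C8 is joined to C1 and carries H8. On the right-hand side stand two molecules: an unsaturated aldehyde, and a small molecule built on C4, in which S2 bears the former H8. The bond that the right-hand side has and the left-hand side lacks is H8-S2. Gone are H8-C8 and C1-O9. C8-C1 rises to a double bond, O9-C4 rises to a double bond, and C4-S2 drops to a single bond. The changed group sits directly on C8, an atom whose bonds change: on the left-hand side it shares C8 with H8, and on the right-hand side it stands on one end of the C8-C1 double bond. The atom attached to C8 is the methoxy oxygen in the methoxy member and a ring carbon in the 2-furyl member. On the right-hand side the group belongs to the unsaturated aldehyde, and the small molecule holds none of it.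

What is compared throughout is the electronic reaction energy at B3LYP-D3(BJ)/def2-SVP; in the solvent model no structure is relaxed again: reactants and products stand as optimised in the gas phase; lower means more negative or less positive, and a lower member is named only where the two differ by more than 1.0 kcal/mol; both reaction energies are defined alike: the difference between the separate, relaxed molecules of the two sides, with the left-hand side subtracted.

In the gas phase the methoxy member shows a reaction energy of -0.4 kcal/mol, the 2-furyl member one of 4.5 kcal/mol: the methoxy member is lower in reaction energy by 4.9 kcal/mol.

The methoxy member has a reaction energy of -2.3 kcal/mol in a conductor-like polarizable continuum model of toluene, the 2-furyl member one of 2.6 kcal/mol: a difference of 4.9 kcal/mol, and the methoxy member lies lower.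

Run the 2-furyl member's reaction forwards and the methoxy member's backwards, on paper: the energy of that exchange is the 2-furyl member's reaction energy less the methoxy member's.

The step from the gas phase to the conductor-like model of toluene changes the reaction energy of the methoxy member by -1.9 kcal/mol and that of the 2-furyl member by -1.9 kcal/mol: the difference stays at +4.9 kcal/mol, the same to the tenth.

In this class, where 124 pairs of 141 reactions are counted, one reaction energy shifts by 0.8 kcal/mol and a pair's difference by 0.3 kcal/mol (median sizes); in eight pairs out of ten the difference changes by 0.6 kcal/mol at most; 96 pairs can be ranked in the gas phase, and in the conductor-like model of toluene the ranking is unchanged in 90, reversed in none and lost, as too close, in 6; the pairs counted for the class include this pair.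

For one more pair from the class, take the difference in the conductor-like model of toluene to be its value in the gas phase: within 0.6 kcal/mol of that value eight times out of ten; the ranking is kept in 90 of 96 ranked pairs; one reaction energy alone shifts by 0.8 kcal/mol in the median, at least double the 0.3 kcal/mol of a difference; the accuracy of the continuum model is not what these counts test.

The rule holds exactly here: the difference is the same to the tenth at both settings; in the gas phase as in the conductor-like model of toluene, the lower reaction energy belongs to the methoxy member.

How often such an estimate holds was counted on some computed cases of the class; for further cases it may hold less often.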